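In `C[CH2:2][CH:3]=O` the carbonyl carbon C3 bears an oxygen, one hydrogen and the methylene carbon C2, which in turn carries a methyl group. In `O[NH2:4]` the nitrogen N4 bears a hydroxyl group and two hydrogens, one of them H4.

What has to change to reach `C[CH3:2]` and `O=[CH:3][NH:4]O`? Two bonds break, C2-C3 and N4-H4. Two bonds form, C3-N4 and C2-H4. The ethyl group leaves the carbonyl carbon and picks up the hydrogen that the nitrogen gives away, while the nitrogen takes the place of the ethyl group on C3.

How are these four changes arranged in space? At the saddle point the reacting atoms C2, C3, N4 and H4 form a ring of four atoms. The saddle point and the minima on both sides of it were optimised at B3LYP-D3(BJ)/def2-SVP in the gas phase; every other level is a single point on those geometries.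

How high is the barrier at the geometry's own level, and what does each of the other levels give? One convention comes before any energy: unless something else is named, an energy here is an electronic energy at B3LYP-D3(BJ)/def2-SVP in the gas phase, and a barrier is counted from the separated molecules.

For the exchange of the ethyl group against the nitrogen, the calculation finds a barrier of 55.9 kcal/mol in electronic energy above the separated molecules at B3LYP-D3(BJ)/def2-SVP in the gas phase.

With the dispersion term left away, the same step has a barrier of 60.3 kcal/mol in electronic energy above the separated molecules at B3LYP/def2-SVP//B3LYP-D3(BJ)/def2-SVP in the gas phase.

The third level assigns to this step a barrier of 62.2 kcal/mol in electronic energy above the separated molecules at M06-2X/def2-TZVP//B3LYP-D3(BJ)/def2-SVP in the gas phase.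

What does the step release or cost between its two sides? At the geometry's own level it comes with a reaction energy of -15.2 kcal/mol in electronic energy between the separate, relaxed molecules of the two sides at B3LYP-D3(BJ)/def2-SVP in the gas phase. The next level has a reaction energy of -15.8 kcal/mol in electronic energy between the separate, relaxed molecules of the two sides at B3LYP/def2-SVP//B3LYP-D3(BJ)/def2-SVP in the gas phase. The third one has a reaction energy of -12.0 kcal/mol in electronic energy between the separate, relaxed molecules of the two sides at M06-2X/def2-TZVP//B3LYP-D3(BJ)/def2-SVP in the gas phase.

How do the barriers stand against that of the geometry's own level? In the same order of levels, set against B3LYP-D3(BJ)/def2-SVP, B3LYP/def2-SVP//B3LYP-D3(BJ)/def2-SVP raises the barrier, counted from the separated molecules, by 4.4 kcal/mol, both in electronic energy in the gas phase.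

As for the third level, set against B3LYP-D3(BJ)/def2-SVP, M06-2X/def2-TZVP//B3LYP-D3(BJ)/def2-SVP raises the barrier, counted from the separated molecules, by 6.3 kcal/mol, both in electronic energy in the gas phase.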